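Notes to self on the hydrogen shift in `C=C(O)/C(O)=C\N`. Start with what sits where. With labels the reactant is `C=C(O)/[C:5](O)=[CH:2]\[NH2:1]`. C2 carries the amino nitrogen N1 and the hydrogen H2, and it is drawn with a double bond to C5. C5 carries a hydroxyl group and, on its other side, a vinyl carbon that has a hydroxyl group of its own and a terminal methylene end. In the reactant C5 has no hydrogen at all.

The product is `C=C(O)[CH:5](O)[C-:2]=[NH2+:1]`. The former H2 now sits on C5, so C5-H2 forms and C2-H2 breaks. In the drawing C5-C2 drops to a single bond and N1-C2 rises to a double bond. C2 is left with two neighbours and a formal negative charge, and N1 is drawn with a formal positive charge. The hydroxyl groups and the methylene end are drawn the same on both sides.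

H2 moves between two carbons that are bonded to each other. At the saddle point the reacting atoms C2, H2 and C5 form a ring of three atoms.

The saddle point and the minima on both sides were optimised at B3LYP-D3(BJ)/def2-SVP; every other level below is a single point on those geometries. The questions to carry along: how high is the climb for this shift at the geometry's own level? What do the other levels give for it? What does the product end cost? How far does the barrier move when the dispersion term is taken away, and when this level is swapped for another?

Convention before any energy: barriers are counted from the minimum at the reactant end of the path; unless something else is named they are given in electronic energy, in the gas phase, at B3LYP-D3(BJ)/def2-SVP.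

For the barrier, with the saddle point and the minima on both sides kept as optimised at B3LYP-D3(BJ)/def2-SVP, the barrier in electronic energy above the minimum at the reactant end of the path in the gas phase comes to 60.2 kcal/mol at B3LYP-D3(BJ)/def2-SVP, 60.0 kcal/mol at B3LYP/def2-SVP and 57.6 kcal/mol at ωB97M-V/def2-TZVP.

Next the reaction energies, in the same order of levels. At the geometry's own level the calculation gives a reaction energy of 30.3 kcal/mol in electronic energy between the minima at the two ends of the path at B3LYP-D3(BJ)/def2-SVP in the gas phase. Then comes a reaction energy of 30.5 kcal/mol in electronic energy between the minima at the two ends of the path at B3LYP/def2-SVP//B3LYP-D3(BJ)/def2-SVP in the gas phase. The third value the calculation gives is a reaction energy of 26.1 kcal/mol in electronic energy between the minima at the two ends of the path at ωB97M-V/def2-TZVP//B3LYP-D3(BJ)/def2-SVP in the gas phase.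

Now the shifts of the barrier. For the dispersion term the calculation says that at B3LYP-D3(BJ)/def2-SVP, in electronic energy, the D3(BJ) dispersion term moves the barrier, counted from the minimum at the reactant end of the path, by 0.3 kcal/mol, which counts as about the same. For the change of level, set against B3LYP-D3(BJ)/def2-SVP, ωB97M-V/def2-TZVP//B3LYP-D3(BJ)/def2-SVP lowers the barrier, counted from the minimum at the reactant end of the path, by 2.6 kcal/mol, both in electronic energy in the gas phase.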